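`c1ccc([C:3]#[N+:8][S-:7])cc1.CCC[CH:6]=[CH2:4]`

We have two new bonds to make on this board, C3-C6 and S7-C4, and the step reads `c1ccc([C:3]#[N+:8][S-:7])cc1.CCC[CH:6]=[CH2:4]>>CCC[C@H:6]1[C:3](c2ccccc2)=[N:8][S:7][CH2:4]1`. Nothing is drawn as broken outright: C6-C4 drops to a single bond, and C3-N8 is drawn triple on the left and double on the right. On the left, C3 carries the phenyl ring, N8 a formal positive charge and S7 a formal negative charge, while the alkene has a propyl group on C6 and a methylene end at C4. On the right, C3, N8, S7, C4 and C6 make a five-membered ring, with the phenyl ring still on C3 and the propyl group still on C6.

The step drawn here, read from left to right, is a 1,3-dipolar cycloaddition of a nitrile sulfide to an alkene.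

The saddle point and the minima on both sides are optimised at B3LYP-D3(BJ)/def2-SVP, and every other level we write up here is a single point on those geometries. So our questions are these. How high is the barrier where the geometries were found? What does each of the other levels give for this saddle point? What reaction energy comes with each level, and how far does each barrier lie from the one at the geometry's own level?

Before we write any energy on the board, one convention: unless the sentence names something else, read every energy as electronic energy at B3LYP-D3(BJ)/def2-SVP in the gas phase and every barrier as measured from the separated molecules. We begin where the geometries were found, and the calculation gives a 5.7 kcal/mol barrier in electronic energy above the separated molecules at B3LYP-D3(BJ)/def2-SVP in the gas phase. Our opening single point yields a 14.4 kcal/mol barrier in electronic energy above the separated molecules at B3LYP/6-31G(d)//B3LYP-D3(BJ)/def2-SVP in the gas phase. We swap the basis set and write down a 14.6 kcal/mol barrier in electronic energy above the separated molecules at B3LYP/def2-SVP//B3LYP-D3(BJ)/def2-SVP in the gas phase. Another functional brings a 5.0 kcal/mol barrier in electronic energy above the separated molecules at PBE0-D3(BJ)/def2-SVP//B3LYP-D3(BJ)/def2-SVP in the gas phase. The next line on the board is a 9.3 kcal/mol barrier in electronic energy above the separated molecules at ωB97X-D/def2-SVP//B3LYP-D3(BJ)/def2-SVP in the gas phase. We close this column with an 11.6 kcal/mol barrier in electronic energy above the separated molecules at M06-2X/def2-TZVP//B3LYP-D3(BJ)/def2-SVP in the gas phase.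

Now the two ends of the step. From the optimised minima we obtain a reaction energy that comes to -44.2 kcal/mol in electronic energy between the separate, relaxed molecules of the two sides at B3LYP-D3(BJ)/def2-SVP in the gas phase. The opening single point yields a reaction energy that comes to -34.6 kcal/mol in electronic energy between the separate, relaxed molecules of the two sides at B3LYP/6-31G(d)//B3LYP-D3(BJ)/def2-SVP in the gas phase. The swapped basis set brings a reaction energy that comes to -33.7 kcal/mol in electronic energy between the separate, relaxed molecules of the two sides at B3LYP/def2-SVP//B3LYP-D3(BJ)/def2-SVP in the gas phase. The board then carries a reaction energy that comes to -53.4 kcal/mol in electronic energy between the separate, relaxed molecules of the two sides at PBE0-D3(BJ)/def2-SVP//B3LYP-D3(BJ)/def2-SVP in the gas phase. Beside it we write a reaction energy that comes to -51.5 kcal/mol in electronic energy between the separate, relaxed molecules of the two sides at ωB97X-D/def2-SVP//B3LYP-D3(BJ)/def2-SVP in the gas phase. The column ends with a reaction energy that comes to -45.9 kcal/mol in electronic energy between the separate, relaxed molecules of the two sides at M06-2X/def2-TZVP//B3LYP-D3(BJ)/def2-SVP in the gas phase.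

Let us now set each barrier against the one at the geometry's own level, in the same order. For the opening single point, in electronic energy in the gas phase, the change from B3LYP-D3(BJ)/def2-SVP to B3LYP/6-31G(d)//B3LYP-D3(BJ)/def2-SVP raises the barrier, counted from the separated molecules, by 8.7 kcal/mol. With the swapped basis set, in electronic energy in the gas phase, the change from B3LYP-D3(BJ)/def2-SVP to B3LYP/def2-SVP//B3LYP-D3(BJ)/def2-SVP raises the barrier, counted from the separated molecules, by 8.9 kcal/mol. Going on down the board, in electronic energy in the gas phase, the change from B3LYP-D3(BJ)/def2-SVP to PBE0-D3(BJ)/def2-SVP//B3LYP-D3(BJ)/def2-SVP moves the barrier, counted from the separated molecules, by 0.7 kcal/mol: the two values count as about the same. On the next line, in electronic energy in the gas phase, the change from B3LYP-D3(BJ)/def2-SVP to ωB97X-D/def2-SVP//B3LYP-D3(BJ)/def2-SVP raises the barrier, counted from the separated molecules, by 3.6 kcal/mol. And on the bottom line, in electronic energy in the gas phase, the change from B3LYP-D3(BJ)/def2-SVP to M06-2X/def2-TZVP//B3LYP-D3(BJ)/def2-SVP raises the barrier, counted from the separated molecules, by 5.9 kcal/mol.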